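The forecaster's first thought on seeing the structures: the ketene would add across the carbonyl of formaldehyde in one concerted but strongly asynchronous event and would close a four-membered lactone ring. Partner A is `C[C:7](=[C:2]=O)C(C)C`, which bears C2 and C7, and partner B is `[CH2:6]=[O:8]`, which bears C6 and O8. Reading the drawing, C7 carries a methyl group and an isopropyl group and is double-bonded to C2, and C2 is double-bonded to its own oxygen. Two bonds form, C7-C6 and C2-O8, while C7-C2 and C6-O8 each drop to a single bond. In the product C7 is a quaternary ring carbon.

The forecaster reasoned that O8 would be the nucleophilic end of formaldehyde and would attack C2. It thought C2 would carry the electrophilic character of the ketene because its exocyclic oxygen would pull electron density away. That bond should form first. C7-C6 would join a nucleophilic ketene carbon to the electrophilic carbon of formaldehyde, but it was thought to close only once the oxygen had swung in. The forecaster pictured C2-O8 as fairly short at the saddle point and C7-C6 as still far apart.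

For the height of the barrier, the forecaster reasoned that the methyl and isopropyl groups would push electron density into the ketene. It expected this to make C7 a better nucleophile and to blunt C2 slightly. The forecaster thought formaldehyde should help, mistaking it for the most electrophilic carbonyl partner possible, when it is only the most electrophilic of the simple aldehydes and ketones. The forecaster argued that a thermal, uncatalysed addition would still have to pay for twisting two double bonds into a small ring. It also expected the step to lose entropy as two molecules became one. The forecaster judged the free-energy barrier from those costs. The forecaster concluded that one bond largely formed and the other only beginning would average out to a central transition state.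

Now the calculation, geometry before energy. The saddle point it locates has a single imaginary frequency of 502i cm-1. Take the carbon-carbon bond to begin with: the optimised structure has a C7-C6 distance of 2.17 Å at the transition state. The forecast of 2.35 Å for C7-C6 came out 0.18 Å too long. Next the carbon-oxygen bond, where the computed structure has a C2-O8 distance of 1.98 Å. The forecast of 1.85 Å for C2-O8 came out 0.13 Å too short, which counts as a hit. For scale, the product end of the path has a C7-C6 distance of 1.55 Å at the product end of the path and a C2-O8 distance of 1.37 Å.

Lengths alone leave open how far the bonds have come. For what comes next, by bond order is meant the Wiberg bond order in the IAO basis, by charge the IAO charge, at B3LYP-D3(BJ)/def2-SVP. The two forming bonds show C7-C6 with a bond order of 0.36 at the transition state and C2-O8 with a bond order of 0.30. The other two changing bonds show C7-C2 with a bond order of 1.33 and C6-O8 with a bond order of 1.42. C7-C6 has made 35% of its change in bond order, and C2-O8 has made 28% of its change in bond order. By this measure the blind forecast that C2-O8 would form first does not hold: C7-C6 is slightly ahead. On average the two forming bonds stand at 32% of their change in bond order. Another measure of the pair is a synchronicity of 0.89 at the transition state. The imaginary mode can be split up as well: C7-C6 makes up 25% of the stretching of the two forming bonds in the imaginary mode, and C2-O8 makes up 75% of the stretching of the two forming bonds in the imaginary mode. The blind forecast that the transition state would be central does not hold: the transition state is early.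

Charge moves between the molecules on the way to this point. Partner A has given up 0.16 e of charge at the transition state, and partner B has taken up 0.16 e of charge at the transition state.

That leaves the energetics. Unless something else is named, an energy here is a free energy (harmonic, 1 M) at ωB97M-V/def2-TZVP on geometries from B3LYP-D3(BJ)/def2-SVP in the gas phase, and a barrier is counted from the separated molecules. Ring closure overall comes with a reaction energy of -24.0 kcal/mol in free energy (harmonic, 1 M) between the separate, relaxed molecules of the two sides at ωB97M-V/def2-TZVP//B3LYP-D3(BJ)/def2-SVP in the gas phase. Turning to the frontier orbitals of the two partners, the gap from the HOMO of partner B to the LUMO of partner A at B3LYP-D3(BJ)/def2-SVP, 6.6 eV, is larger than the gap from the HOMO of partner A to the LUMO of partner B at B3LYP-D3(BJ)/def2-SVP, 4.6 eV. The electronic side of the climb breaks into distortion and interaction. The 18.1 kcal/mol of electronic energy to distort partner A, the 7.2 kcal/mol of electronic energy to distort partner B and the electronic interaction energy of -4.5 kcal/mol between them add up to the barrier of 20.8 kcal/mol in electronic energy above the separated molecules at B3LYP-D3(BJ)/def2-SVP in the gas phase. The step as a whole has to clear a 36.2 kcal/mol barrier in free energy (harmonic, 1 M) above the separated molecules at ωB97M-V/def2-TZVP//B3LYP-D3(BJ)/def2-SVP in the gas phase. The blind forecast of 38.0 kcal/mol for the barrier in free energy (harmonic, 1 M) above the separated molecules at ωB97M-V/def2-TZVP//B3LYP-D3(BJ)/def2-SVP in the gas phase came out 1.8 kcal/mol too high, which counts as a hit.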